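Bonds to make and break in `CO[C:5](=[S:8])[O:4][c:6]1ccc(-c2ccccn2)cc1>>CO[C:5]([S:8][c:6]1ccc(-c2ccccn2)cc1)=[O:4]`: C6-S8 forms and C6-O4 breaks. C6 is the ring carbon of the aryl group, and the pyridine ring stands para to it on that same ring. O4 and S8 are both bonded to C5, which carries the methoxy group in both structures. So C6 leaves one atom attached to C5 and lands on the other. In the same step, C5-S8 drops to a single bond and O4-C5 rises to a double bond. The step drawn here, read from left to right, is a 1,3 shift of an aryl group from oxygen to sulfur in O-aryl thiono compounds.

Open questions for my later self. How high is the saddle point between the two ends? How far does that number move as I go from bare electronic energy through the thermal terms to free energy? Does the treatment of low modes move it, and does the standard state? Where does the step land?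

Convention for these notes: unless the sentence names something else, read every energy as electronic energy at ωB97M-V/def2-TZVP on geometries from B3LYP-D3(BJ)/def2-SVP in the gas phase and every barrier as measured from the reactant at its lowest located minimum. Starting from bare electronic energy, the calculation finds a barrier of 44.8 kcal/mol at ωB97M-V/def2-TZVP//B3LYP-D3(BJ)/def2-SVP in the gas phase, in electronic energy, above the reactant at its lowest located minimum. Zero-point energy is the next term on the list, and with it the step has a barrier of 43.0 kcal/mol at ωB97M-V/def2-TZVP//B3LYP-D3(BJ)/def2-SVP in the gas phase, in electronic energy with zero-point energy, above the reactant at its lowest located minimum. Beside it stands a shift: at B3LYP-D3(BJ)/def2-SVP in the gas phase, electronic energy with zero-point energy in place of electronic energy lowers the barrier, counted from the reactant at its lowest located minimum, by 1.8 kcal/mol.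

The enthalpy of activation is the difference in enthalpy between the transition state and the reactant, which puts thermal energy and the pressure-volume term on top of the zero-point energy. In enthalpy, the step comes out with a barrier of 43.0 kcal/mol at ωB97M-V/def2-TZVP//B3LYP-D3(BJ)/def2-SVP in the gas phase, in enthalpy, above the reactant at its lowest located minimum. On the same question, at B3LYP-D3(BJ)/def2-SVP in the gas phase, enthalpy in place of electronic energy lowers the barrier, counted from the reactant at its lowest located minimum, by 1.8 kcal/mol.

Free energy comes next, first with every mode harmonic: the step carries a barrier of 44.3 kcal/mol at ωB97M-V/def2-TZVP//B3LYP-D3(BJ)/def2-SVP in the gas phase, in free energy (harmonic, 1 atm), above the reactant at its lowest located minimum. Switching the standard state, with harmonic modes kept, gives a barrier of 44.3 kcal/mol at ωB97M-V/def2-TZVP//B3LYP-D3(BJ)/def2-SVP in the gas phase, in free energy (harmonic, 1 M), above the reactant at its lowest located minimum. Beside these two barriers I note that at B3LYP-D3(BJ)/def2-SVP in the gas phase, free energy (harmonic, 1 atm) in place of electronic energy moves the barrier, counted from the reactant at its lowest located minimum, by 0.5 kcal/mol: the two values count as about the same, and that at B3LYP-D3(BJ)/def2-SVP in the gas phase, free energy (harmonic, 1 M) in place of electronic energy moves the barrier, counted from the reactant at its lowest located minimum, by 0.5 kcal/mol: the two values count as about the same.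

With the low modes treated after Grimme, the calculation has a barrier of 43.4 kcal/mol at ωB97M-V/def2-TZVP//B3LYP-D3(BJ)/def2-SVP in the gas phase, in free energy (low modes after Grimme, 1 atm), above the reactant at its lowest located minimum. At the other standard state, the same treatment gives a barrier of 43.4 kcal/mol at ωB97M-V/def2-TZVP//B3LYP-D3(BJ)/def2-SVP in the gas phase, in free energy (low modes after Grimme, 1 M), above the reactant at its lowest located minimum. Beside these I note that at B3LYP-D3(BJ)/def2-SVP in the gas phase, free energy (low modes after Grimme, 1 atm) in place of electronic energy lowers the barrier, counted from the reactant at its lowest located minimum, by 1.4 kcal/mol, and that at B3LYP-D3(BJ)/def2-SVP in the gas phase, free energy (low modes after Grimme, 1 M) in place of electronic energy lowers the barrier, counted from the reactant at its lowest located minimum, by 1.4 kcal/mol.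

That leaves the question of where the path arrives. The step ends with a -18.4 kcal/mol reaction energy at ωB97M-V/def2-TZVP//B3LYP-D3(BJ)/def2-SVP in the gas phase, in electronic energy, between the minima at the two ends of the path. The same path also shows a -16.5 kcal/mol reaction energy at B3LYP-D3(BJ)/def2-SVP in the gas phase, in electronic energy, between the minima at the two ends of the path.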